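Let us put on the board what the forecaster could see, and what not. It had the two drawn structures, the list of bonds that change, the level and the medium. It had no energy, no length and no bond order from any calculation.

The reactant is `C[C:6](C[C:2](O)(O)[CH:5]=O)=[O:8]` and the product is `C[C@:6]1([O:8][CH:5]=O)C[C:2]1(O)O`. C2 carries two hydroxyl groups and the formyl carbon C5. C6 is the ketone carbon, with a methyl group and the oxygen O8, and one methylene group joins it to C2. In the product that methylene carbon, C2 and C6 make a ring of three carbons, and O8 bears the formyl group as a formate ester. Reading bond by bond, C2-C5 breaks. C2-C6 forms. C5-O8 forms. C6-O8 drops to a single bond. The formyl group moves from carbon to oxygen, and the reacting atoms C2, C5, O8 and C6 close a ring of four at the transition state.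

Now the reasoning from the structures alone. The forecaster reasoned that the bond to be broken is an ordinary carbon-carbon single bond with no leaving-group character. It thought that the ketone oxygen would be a weak nucleophile toward the formyl carbon. The forecaster judged that the two hydroxyl groups and the methyl group could offer only limited help. A cyclic shift of this kind with no catalyst should therefore cost a great deal, and the forecaster expected a very high barrier. The forecaster argued that the product gives up a ketone carbonyl for a small ring and a carbon-oxygen single bond, so the step should run toward higher energy. From that it inferred that the transition state would look like the product. The breaking bond was expected to be long there, and the new carbon-carbon bond was expected to be approaching its final length.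

We turn to the computed saddle point and begin with geometry. For the ring-closing contact the optimised structure has C2-C6 at 1.91 Å at the transition state, against C2-C6 at 1.50 Å at the product end of the path. The blind forecast of 2.05 Å for C2-C6 at the transition state came out 0.14 Å too long, which counts as a hit. The bond that lets the formyl group go starts with C2-C5 at 1.55 Å at the reactant end of the path and stands as C2-C5 at 2.03 Å at the transition state. On this second distance, the forecast of 2.15 Å for C2-C5 came out 0.12 Å too long, which counts as a hit. The new link to oxygen appears as C5-O8 at 1.61 Å, and it ends as C5-O8 at 1.34 Å at the product end of the path.

How far has each bond come? A word on terms: by bond order is meant the Wiberg bond order in the IAO basis, by charge the IAO charge, at B3LYP-D3(BJ)/def2-SVP. In the calculation C2-C6 stands at 39% of its change in bond order at the transition state, and C5-O8 stands at 53% of its change in bond order. C2-C5 stands at 60% of its change in bond order. Over the whole set, the three forming and breaking bonds have made 51% of their change in bond order on average. As to where the saddle point lies, the blind forecast that the transition state would be late does not hold: this is a central transition state. We also note that the path runs in one stage.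

That leaves the height of the climb. Our convention for the board: energies are given in electronic energy at ωB97M-V/def2-TZVP//B3LYP-D3(BJ)/def2-SVP in the gas phase, unless something else is named, and a barrier is counted from the minimum at the reactant end of the path. The two ends of the path are separated by a 12.9 kcal/mol reaction energy in electronic energy between the minima at the two ends of the path at ωB97M-V/def2-TZVP//B3LYP-D3(BJ)/def2-SVP in the gas phase. One other functional on the same geometry gives a barrier in electronic energy above the minimum at the reactant end of the path at M06-2X/def2-TZVP//B3LYP-D3(BJ)/def2-SVP in the gas phase that comes to 70.1 kcal/mol. The value we take as reference is a barrier in electronic energy above the minimum at the reactant end of the path at ωB97M-V/def2-TZVP//B3LYP-D3(BJ)/def2-SVP in the gas phase that comes to 72.6 kcal/mol. The blind forecast of 56.0 kcal/mol for the barrier in electronic energy above the minimum at the reactant end of the path at ωB97M-V/def2-TZVP//B3LYP-D3(BJ)/def2-SVP in the gas phase came out 16.6 kcal/mol too low.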